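`c1(c(C(=O)OCC)c([s:1][c:4]1[C:6](=[O:8])[NH:2][c:7]1cc(cc(C)[cH:3]1)C)N)C`

The part that moves here is C6-N2, the bond joining the carbonyl carbon to the nitrogen of an amide. `c1(c(C(=O)OCC)c([s:1][c:4]1[C:6](=[O:8])[NH:2][c:7]1cc(cc(C)[cH:3]1)C)N)C` You can read the rest off the drawing: C4 belongs to a thiophene ring and is bonded to S1 and to C6, which carries the oxygen O8, while N2 holds H2 and, through C7, a dimethylphenyl ring. The thiophene also bears an amino group, an ester and a methyl group. What kind of step is this? No bond forms or breaks: this is a turn about the carbon-nitrogen bond of an N-aryl amide. Which groups change sides? H2 and C7 trade places: H2 is on the side of O8 in the form it leaves, C7 in the form it reaches. OrbMol v2 (a neural network potential) yielded both geometries and energies.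

A forecaster saw the drawing, the kind of step and a note on the starting form, and no number. The forecaster read the start as the less favoured arrangement, with H2 beside O8 and the aryl ring on N2 pressed toward the thiophene, forcing one or both rings to twist. The end, with C7 beside O8, looked like the usual form of a secondary anilide, and the forecaster therefore called the step downhill. For the barrier, the forecaster began from an ordinary amide and took some energy off, as the aryl group on N2 competes for the nitrogen lone pair and the amino group at the far alpha carbon of the thiophene pushes electron density through the ring into the carbonyl at C6. Starting from the higher form took off a further share. At the transition state, the forecaster pictured the nitrogen pyramidalising and its lone pair leaving the carbonyl, with C6-N2 stretching toward a single bond.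

Now turn to the calculation. The measure is gas-phase electronic energy, from the first minimum, where nothing else is named. The path passes over a saddle point 8.4 kcal/mol above the start in electronic energy and carries a barrier of 8.0 kcal/mol in free energy (298 K, one atmosphere, low modes treated after Grimme). One initial conformer lies behind the barrier. How did the forecast do on the barrier? On the barrier in electronic energy the forecaster named 11.5 kcal/mol, which is 3.1 kcal/mol too high. And where does the path end? The end lies 1.8 kcal/mol below the start in electronic energy, which leaves a return barrier of 10.2 kcal/mol in electronic energy. In free energy at 298 K the end lies at -1.8 kcal/mol against the start. For end minus start in electronic energy the forecast came to -3.5 kcal/mol, 1.7 kcal/mol too low. OrbMol v2 approximates ωB97M-V in def2-TZVPD.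

What happens to the axis itself? C6-N2 comes to 1.45 Å at the transition state, against 1.38 Å in the form it leaves and 1.38 Å in the form it reaches. The forecast of 1.43 Å for the axis at the transition state turned out 0.02 Å too short. Now follow the turn atom by atom. The torsion angle O8-C6-N2-H2 is about 5° in the form it leaves, 72° at the transition state and about 170° in the form it reaches. At the transition state the dihedral angle O8-C6-N2-C7 comes to -58°; it is about -155° in the form it leaves and about 0° in the form it reaches. At the saddle point both groups on N2 lean toward O8, one on each face of the carbonyl plane. What does the nitrogen do meanwhile? The sum of the three bond angles at N2 goes from 357° in the form it leaves to about 340° at the transition state and to 359° in the form it reaches. Only one of the two paths over the top was computed. Do the neighbouring bonds stay still? C4-C6 turns as well on the way: the departure from flat about C4-C6 goes from about 40° through about 5° at the saddle point to about 30°. The group joined through N2-C7 turns as well: the departure from flat about N2-C7 is about 35° in the form it leaves, about 35° in the transition structure and about 15° in the form it reaches.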